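Two bonds are at stake in `COC(=O)c1cc[c:2]([O:9]/[C:6](C(F)(F)F)=[N:8]/C)cc1>>COC(=O)c1cc[c:2]([N:8](C)[C:6](C(F)(F)F)=[O:9])cc1`: C2-N8 forms and C2-O9 breaks. Let us read the left side atom by atom. C2 is a carbon of the benzene ring, and the ester group stands para to it. C2 carries O9, O9 is joined to C6, and C6 bears the trifluoromethyl group and a double bond to N8, which carries a methyl group. On the right side, C2 carries N8, N8 keeps its methyl group and stays bonded to C6, and C6 keeps the trifluoromethyl group and now has a double bond to O9. The benzene ring has moved from O9 to N8. In the drawing, O9-C6 rises to a double bond and C6-N8 drops to a single bond. The step drawn here, read from left to right, is a Chapman rearrangement.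

We locate the saddle point and the minima on both sides at B3LYP-D3(BJ)/def2-SVP in the gas phase, and every other level here is a single point on those structures. How high is the barrier for carrying C2 across from O9 to N8? How much does that number shift if we keep those structures and change the level? And where does the reaction energy land at each level? Energies are given in electronic energy at B3LYP-D3(BJ)/def2-SVP in the gas phase, unless something else is named, and a barrier is counted from the reactant at its lowest located minimum.

We start with the two levels that share a basis set of their own. In the calculation, going from B3LYP-D3(BJ)/def2-SVP to B3LYP/6-31G(d)//B3LYP-D3(BJ)/def2-SVP, in electronic energy in the gas phase, moves the barrier, counted from the reactant at its lowest located minimum, by 0.2 kcal/mol, which counts as about the same. On the same structures, going from B3LYP-D3(BJ)/def2-SVP to B3LYP-D3(BJ)/6-31G(d)//B3LYP-D3(BJ)/def2-SVP, in electronic energy in the gas phase, moves the barrier, counted from the reactant at its lowest located minimum, by 0.4 kcal/mol, which counts as about the same. Now we take the other functional, on the basis set of the optimisation. With the structures kept once more, going from B3LYP-D3(BJ)/def2-SVP to ωB97X-D/def2-SVP//B3LYP-D3(BJ)/def2-SVP, in electronic energy in the gas phase, moves the barrier, counted from the reactant at its lowest located minimum, by 0.8 kcal/mol, which counts as about the same.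

Now the barriers themselves, as the calculation has them, in the same order of levels. Keeping the structures of the saddle point and of the minima on both sides as B3LYP-D3(BJ)/def2-SVP gave them, the barrier in electronic energy above the reactant at its lowest located minimum in the gas phase is 41.9 kcal/mol at B3LYP-D3(BJ)/def2-SVP, 41.7 kcal/mol at B3LYP/6-31G(d), 41.4 kcal/mol at B3LYP-D3(BJ)/6-31G(d) and 42.7 kcal/mol at ωB97X-D/def2-SVP.

How do the two ends of the step, `C/N=C(/Oc1ccc(C(=O)OC)cc1)C(F)(F)F` and `COC(=O)c1ccc(N(C)C(=O)C(F)(F)F)cc1`, stand to each other at each level? We write on the board a reaction energy in electronic energy between the separate, relaxed molecules of the two sides at B3LYP-D3(BJ)/def2-SVP in the gas phase that comes to -20.8 kcal/mol. Beside it we put a reaction energy in electronic energy between the separate, relaxed molecules of the two sides at B3LYP/6-31G(d)//B3LYP-D3(BJ)/def2-SVP in the gas phase that comes to -17.3 kcal/mol. Under those two goes a reaction energy in electronic energy between the separate, relaxed molecules of the two sides at B3LYP-D3(BJ)/6-31G(d)//B3LYP-D3(BJ)/def2-SVP in the gas phase that comes to -19.7 kcal/mol. The board closes with a reaction energy in electronic energy between the separate, relaxed molecules of the two sides at ωB97X-D/def2-SVP//B3LYP-D3(BJ)/def2-SVP in the gas phase that comes to -22.6 kcal/mol.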